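`C[C:5](=[CH2:3])[CH2:6][S@@:2](C)=[N:1]C(=O)c1ccccc1`

I start with the atoms that will react. C6 is a methylene group sitting on S2. S2 also carries a methyl group and a double bond to N1, and N1 carries a benzoyl group. On the other side of C6 stands C5, which bears a methyl group and a double bond to the methylene end C3. I write the step down as drawn: `C[C:5](=[CH2:3])[CH2:6][S@@:2](C)=[N:1]C(=O)c1ccccc1>>C[C:5]([CH2:3][N:1](C(=O)c1ccccc1)[S:2]C)=[CH2:6]`. As drawn, from left to right, this step is a [2,3] rearrangement of an allyl sulfilimine to an N-allyl sulfenamide.

Now I compare the two sides, bond by bond. C3-N1 forms. C6-S2 breaks. C5-C6 rises to a double bond. C3-C5 drops to a single bond, and so does N1-S2. The three carbons C3, C5 and C6 stay joined. Sulfur sits on C6 in the reactant, and nitrogen sits on C3 in the product. The sulfur keeps its methyl group and stays on the nitrogen, and the benzoyl group stays on N1.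

That is what the drawing gives me. Three questions remain open. How high is the saddle point between these two structures? Where does the product lie relative to the reactant? How much do those numbers differ from one level to another?

I fix the convention before I take any energy. Unless something else is named, barriers are counted from the reactant at its lowest located minimum and given in electronic energy, in the gas phase, at B3LYP-D3(BJ)/def2-SVP. The saddle point and the minima on both sides were optimised at B3LYP-D3(BJ)/def2-SVP, and every other level here is a single point on those structures.

I begin with the level of the optimisation. The step has a barrier that comes to 17.2 kcal/mol in electronic energy above the reactant at its lowest located minimum at B3LYP-D3(BJ)/def2-SVP in the gas phase. The calculation pairs that with a reaction energy that comes to -23.0 kcal/mol in electronic energy between the reactant and the product, each at its lowest located minimum at B3LYP-D3(BJ)/def2-SVP in the gas phase.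

What does another functional make of this saddle point? I take M06-2X/6-311+G(d,p) next. These single points yield a barrier that comes to 23.8 kcal/mol in electronic energy above the reactant at its lowest located minimum at M06-2X/6-311+G(d,p)//B3LYP-D3(BJ)/def2-SVP in the gas phase. For the overall step they yield a reaction energy that comes to -22.0 kcal/mol in electronic energy between the reactant and the product, each at its lowest located minimum at M06-2X/6-311+G(d,p)//B3LYP-D3(BJ)/def2-SVP in the gas phase. I note the shift: with B3LYP-D3(BJ)/def2-SVP as the reference, M06-2X/6-311+G(d,p)//B3LYP-D3(BJ)/def2-SVP gives a barrier, counted from the reactant at its lowest located minimum, that is 6.6 kcal/mol higher, in electronic energy in the gas phase.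

One level remains, ωB97X-D/def2-SVP. What do its single points say? The step now has a barrier that comes to 23.8 kcal/mol in electronic energy above the reactant at its lowest located minimum at ωB97X-D/def2-SVP//B3LYP-D3(BJ)/def2-SVP in the gas phase. Its overall balance is a reaction energy that comes to -25.6 kcal/mol in electronic energy between the reactant and the product, each at its lowest located minimum at ωB97X-D/def2-SVP//B3LYP-D3(BJ)/def2-SVP in the gas phase. I note this shift too: with B3LYP-D3(BJ)/def2-SVP as the reference, ωB97X-D/def2-SVP//B3LYP-D3(BJ)/def2-SVP gives a barrier, counted from the reactant at its lowest located minimum, that is 6.6 kcal/mol higher, in electronic energy in the gas phase.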